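The question is how high the barrier lies when `C=[C:3]=[O:6]` and `C[CH:1]=[C:7]=O` combine to `C=C1OC(=O)[C@@H]1C`, and what the transition state looks like.

The forecaster could see the structures, the bonds that change, the level and the medium. It saw no energy, no length and no charge of the calculation. As drawn, from left to right, this step is a [2+2] cycloaddition of two ketenes to a 4-alkylidene beta-lactone (the diketene type). Partner A is `C=[C:3]=[O:6]`, which bears C3 and O6, and partner B is `C[CH:1]=[C:7]=O`, which bears C1 and C7. In partner A, C3 is the central carbon of the cumulene, double-bonded to the methylene carbon and to O6. In partner B, C1 carries the methyl group and one hydrogen and is double-bonded to C7, which carries the other oxygen. The drawn product has a four-membered ring. Its ring atoms are C3, O6, C7 and C1, in that order around the ring. Two new bonds appear, C1-C3 and C7-O6, and C1-C7 and C3-O6 each drop to a single bond. The methylene end stays on C3 as an exocyclic double bond, and C7 keeps its own oxygen as a carbonyl group.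

The forecaster reasoned that C1 was the nucleophilic end of its cumulene and that C3 was strongly electrophilic. It expected C1-C3 to form well ahead of C7-O6. C7-O6 should then close as O6 swings onto the cationic C7. The forecaster pictured C1-C3 at a typical partly formed carbon-carbon distance and C7-O6 as a long contact. The forecaster argued that neither partner had a strong donor to support the developing charge separation, and it expected the barrier to carry that cost. The forecaster judged that the reaction would release energy, since two pi bonds would become sigma bonds. With one bond largely formed and the other barely begun, the saddle point would be central overall.

Now the calculation. For its energies, the level is ωB97M-V/def2-TZVP//B3LYP-D3(BJ)/def2-SVP in the gas phase and the energies are given in electronic energy, unless something else is named; a barrier is counted from the separated molecules. From one side of the arrow to the other the calculation finds a reaction energy of -29.1 kcal/mol in electronic energy between the separate, relaxed molecules of the two sides at ωB97M-V/def2-TZVP//B3LYP-D3(BJ)/def2-SVP in the gas phase.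

How high is the climb? In the calculation, with the saddle point and the minima on both sides kept as optimised at B3LYP-D3(BJ)/def2-SVP, the barrier in electronic energy above the separated molecules in the gas phase comes to 19.1 kcal/mol at B3LYP-D3(BJ)/def2-SVP, 17.5 kcal/mol at B3LYP-D3(BJ)/6-31G(d), 20.2 kcal/mol at B3LYP-D3(BJ)/def2-TZVP, 20.1 kcal/mol at ωB97X-D/6-311+G(d,p) and 19.6 kcal/mol at ωB97M-V/def2-TZVP. The blind forecast of 28.0 kcal/mol for the barrier in electronic energy above the separated molecules at ωB97M-V/def2-TZVP//B3LYP-D3(BJ)/def2-SVP in the gas phase lies 8.4 kcal/mol over the calculated value.

How is the cost at the saddle point shared between the partners? The electronic distortion energy of partner B at B3LYP-D3(BJ)/def2-SVP in the gas phase, 11.3 kcal/mol, is smaller than that of partner A, 25.8 kcal/mol. The same analysis also has an electronic interaction energy of -17.9 kcal/mol between the two distorted partners at the transition state at B3LYP-D3(BJ)/def2-SVP in the gas phase.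

Two further calculations change the surroundings of the molecules. Going from the gas phase to the SMD (solvation model based on density) continuum model of toluene at B3LYP-D3(BJ)/def2-SVP, in electronic energy, lowers the barrier, counted from the separated molecules, by 2.9 kcal/mol. Going from the gas phase to the SMD (solvation model based on density) continuum model of acetonitrile at B3LYP-D3(BJ)/def2-SVP, in electronic energy, lowers the barrier, counted from the separated molecules, by 6.6 kcal/mol.

What are the distances between the atoms that join? For the new carbon-carbon bond the calculation has C1-C3 measuring 1.52 Å at the product end of the path, beside C1-C3 measuring 1.74 Å at the transition state. The forecast of 2.05 Å for C1-C3 is 0.31 Å longer than the calculated value.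

The new carbon-oxygen bond comes next, with C7-O6 measuring 1.39 Å at the product end of the path, beside C7-O6 measuring 2.37 Å at the transition state. The forecast of 2.40 Å for C7-O6 is 0.03 Å longer than the calculated value and counts as a hit.

There remains the look of the transition state, and for it bond orders are Wiberg bond orders in the IAO basis and charges are IAO charges, at B3LYP-D3(BJ)/def2-SVP. The two new bonds carry a C1-C3 bond order of 0.61 at the transition state and a C7-O6 bond order of 0.14. The other two changing bonds carry a C1-C7 bond order of 1.24 and a C3-O6 bond order of 1.49. Counted as progress, C1-C3 stands at 62% of its change in bond order, and C7-O6 stands at 14% of its change in bond order. The two forming bonds have made 38% of their change in bond order on average. The blind forecast that the transition state would be central does not hold: the saddle point is early.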